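Notes to self on this pair: the methyl member is `Clc1ccc([N:1]=[N+:7]=[N-:6])cc1.C[C:5]#[CH:9]>>C[c:5]1[n:1](-c2ccc(Cl)cc2)[n:7][n:6][cH:9]1` and the 2-thienyl member is `Clc1ccc([N:1]=[N+:7]=[N-:6])cc1.c1csc([C:5]#[CH:9])c1>>Clc1ccc(-[n:1]2[n:7][n:6][cH:9][c:5]2-c2cccs2)cc1`. Taken from left to right as drawn, each of the two reactions is a 1,3-dipolar cycloaddition of an azide to an alkyne.

One change separates the two: where the methyl member carries a methyl group, the 2-thienyl member carries a 2-thienyl group. Left-hand side of the methyl member: the azide `[N-:6]=[N+:7]=[N:1]c1ccc(Cl)cc1` and the alkyne `[CH:9]#[C:5]C`. Left-hand side of the 2-thienyl member: that same azide and the alkyne `[CH:9]#[C:5]c1cccs1`. Each right-hand side is one molecule, `C[c:5]1[cH:9][n:6][n:7][n:1]1-c1ccc(Cl)cc1` for the methyl member and `Clc1ccc(-[n:1]2[n:7][n:6][cH:9][c:5]2-c2cccs2)cc1` for the 2-thienyl member, built on a five-membered ring of N1, N7, N6, C9 and C5.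

For both reactions, N1-C5 and N6-C9 form, and these two new bonds close the ring. None is gone: every pair of atoms bonded on the left-hand side is still bonded on the right-hand side. C5-C9 is a triple bond on the left-hand side and a ring bond on the right-hand side. N7-N6 belongs to the open azide chain on the left-hand side, with a formal plus on N7 and a formal minus on N6, and to the ring on the right-hand side, where no formal charges are drawn.

The changed group sits on C5 on both sides, directly on an atom whose bonds change. The methyl group joins C5 through its carbon, the 2-thienyl group through the ring carbon next to sulfur. On the left-hand side, C5 is the alkyne carbon opposite C9, which carries the hydrogen. On the right-hand side, C5 is the ring carbon bonded to N1, which carries the chlorophenyl ring.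

What is compared throughout is the electronic reaction energy in the gas phase; reactants and products keep the structures optimised at B3LYP-D3(BJ)/def2-SVP, at whichever level their energy is computed; lower means further towards the negative; at 1.0 kcal/mol or less apart, two reaction energies are too close to call; one definition serves both members: right-hand side less left-hand side, taken between the separate, relaxed molecules of the two sides.

At B3LYP/def2-SVP, -63.1 kcal/mol is computed as the reaction energy of the methyl member, -60.5 kcal/mol as that of the 2-thienyl member: a difference of 2.6 kcal/mol, and the methyl member lies lower.

The methyl member's reaction energy at B3LYP-D3(BJ)/def2-SVP amounts to -69.5 kcal/mol, the 2-thienyl member's to -69.4 kcal/mol; neither is named as the lower, since 0.1 kcal/mol is too close to call.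

Run the 2-thienyl member's reaction forwards and the methyl member's backwards, on paper: the energy of that exchange is the 2-thienyl member's reaction energy less the methyl member's.

The step from B3LYP/def2-SVP to B3LYP-D3(BJ)/def2-SVP changes the reaction energy of the methyl member by -6.4 kcal/mol and that of the 2-thienyl member by -8.9 kcal/mol; with its sign, the difference is +2.6 kcal/mol before and +0.1 kcal/mol after the change, 2.5 kcal/mol apart.

For this class the count runs over 697 pairs, which draw on 504 reactions: 0.5 kcal/mol is the median size of a difference's change, 6.4 kcal/mol that of a reaction energy's shift; in eight pairs out of ten the change is 1.0 kcal/mol or less; of 446 pairs with a lower member at B3LYP/def2-SVP, that member is still the lower at B3LYP-D3(BJ)/def2-SVP in 388, the other one in 4, and the call is too close in 54; this pair is one of the pairs counted for the class.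

Given a further pair from this class, take the difference at B3LYP-D3(BJ)/def2-SVP to be its value at B3LYP/def2-SVP: within 1.0 kcal/mol of that value eight times out of ten; of the 446 ranked pairs the ranking survives in 388; single reaction energies are shifted at least twice as much, 6.4 kcal/mol against 0.5 kcal/mol in the median; agreement between the two settings is counted; the accuracy of either level is a separate matter.

Carried over unchanged, this pair's difference would be off by 2.5 kcal/mol, outside the 1.0 kcal/mol allowed; and a ranking is possible at B3LYP/def2-SVP (the methyl member lower) but not at B3LYP-D3(BJ)/def2-SVP.

How often such an estimate holds was counted on some computed cases of the class; for further cases it may hold less often.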